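One bond has to be made and one broken: in `C[Si:7](C)(C)[N:4](c1cccc([N+](=O)[O-])c1)[CH:8]=[O:3]>>C[Si:7](C)(C)[O:3]/[CH:8]=[N:4]/c1cccc([N+](=O)[O-])c1`, Si7-O3 forms and Si7-N4 breaks. In the reactant, Si7 carries three methyl groups and is bonded to N4. N4 also bears the nitrophenyl ring and C8, and C8 carries one hydrogen and a double bond to O3. In the product, Si7 is bonded to O3, N4-C8 rises to a double bond and C8-O3 drops to a single bond. The nitro group and the three methyl groups appear unchanged on both sides. The step drawn here, read from left to right, is a 1,3-shift of a silyl group from nitrogen to oxygen.

The saddle point and the minima on both sides were optimised at B3LYP-D3(BJ)/def2-SVP, and every other level here is a single point on those geometries. How high is the barrier to moving Si7 from N4 to O3, and what number does each single point give? Energies are given in electronic energy at B3LYP-D3(BJ)/def2-SVP in the gas phase, unless something else is named, and a barrier is counted from the reactant at its lowest located minimum. For this passage of the silyl group, the calculation gives a barrier in electronic energy above the reactant at its lowest located minimum at B3LYP-D3(BJ)/def2-SVP in the gas phase that comes to 20.1 kcal/mol. The single point that changes the basis set alone yields a barrier in electronic energy above the reactant at its lowest located minimum at B3LYP-D3(BJ)/6-31G(d)//B3LYP-D3(BJ)/def2-SVP in the gas phase that comes to 19.2 kcal/mol. Keeping that basis set and changing the functional leads to a barrier in electronic energy above the reactant at its lowest located minimum at M06-2X/6-31G(d)//B3LYP-D3(BJ)/def2-SVP in the gas phase that comes to 19.3 kcal/mol. A third functional on the original basis set brings a barrier in electronic energy above the reactant at its lowest located minimum at PBE0-D3(BJ)/def2-SVP//B3LYP-D3(BJ)/def2-SVP in the gas phase that comes to 18.9 kcal/mol. The same functional with a further basis set arrives at a barrier in electronic energy above the reactant at its lowest located minimum at PBE0-D3(BJ)/def2-TZVP//B3LYP-D3(BJ)/def2-SVP in the gas phase that comes to 18.3 kcal/mol. The final single point, with a fourth functional on that further basis set, shows a barrier in electronic energy above the reactant at its lowest located minimum at ωB97X-D/def2-TZVP//B3LYP-D3(BJ)/def2-SVP in the gas phase that comes to 20.1 kcal/mol.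

What energy separates the two drawn sides of the step? The series opens with a reaction energy of 1.4 kcal/mol in electronic energy between the separate, relaxed molecules of the two sides at B3LYP-D3(BJ)/def2-SVP in the gas phase. The change of basis set brings a reaction energy of 0.4 kcal/mol in electronic energy between the separate, relaxed molecules of the two sides at B3LYP-D3(BJ)/6-31G(d)//B3LYP-D3(BJ)/def2-SVP in the gas phase, and the change of functional on that basis set brings a reaction energy of -0.5 kcal/mol in electronic energy between the separate, relaxed molecules of the two sides at M06-2X/6-31G(d)//B3LYP-D3(BJ)/def2-SVP in the gas phase. The third functional contributes a reaction energy of 2.1 kcal/mol in electronic energy between the separate, relaxed molecules of the two sides at PBE0-D3(BJ)/def2-SVP//B3LYP-D3(BJ)/def2-SVP in the gas phase, and its further basis set contributes a reaction energy of 0.1 kcal/mol in electronic energy between the separate, relaxed molecules of the two sides at PBE0-D3(BJ)/def2-TZVP//B3LYP-D3(BJ)/def2-SVP in the gas phase. The series closes with a reaction energy of 0.5 kcal/mol in electronic energy between the separate, relaxed molecules of the two sides at ωB97X-D/def2-TZVP//B3LYP-D3(BJ)/def2-SVP in the gas phase.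

How far does each single point stand from the barrier at the geometry's own level? For the change of basis set, set against B3LYP-D3(BJ)/def2-SVP, B3LYP-D3(BJ)/6-31G(d)//B3LYP-D3(BJ)/def2-SVP moves the barrier, counted from the reactant at its lowest located minimum, by 0.9 kcal/mol, which counts as about the same, both in electronic energy in the gas phase. For the change of functional on that basis set, set against B3LYP-D3(BJ)/def2-SVP, M06-2X/6-31G(d)//B3LYP-D3(BJ)/def2-SVP moves the barrier, counted from the reactant at its lowest located minimum, by 0.7 kcal/mol, which counts as about the same, both in electronic energy in the gas phase. With the third functional, set against B3LYP-D3(BJ)/def2-SVP, PBE0-D3(BJ)/def2-SVP//B3LYP-D3(BJ)/def2-SVP lowers the barrier, counted from the reactant at its lowest located minimum, by 1.1 kcal/mol, both in electronic energy in the gas phase. With its further basis set, set against B3LYP-D3(BJ)/def2-SVP, PBE0-D3(BJ)/def2-TZVP//B3LYP-D3(BJ)/def2-SVP lowers the barrier, counted from the reactant at its lowest located minimum, by 1.8 kcal/mol, both in electronic energy in the gas phase. For the final single point, set against B3LYP-D3(BJ)/def2-SVP, ωB97X-D/def2-TZVP//B3LYP-D3(BJ)/def2-SVP moves the barrier, counted from the reactant at its lowest located minimum, by 0.1 kcal/mol, which counts as about the same, both in electronic energy in the gas phase.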